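The bonds to be made and broken can be read from `C[S@:6](=O)c1ncco1.C[C:2](=[O:3])[O:1][OH:4]>>C[S@:6](=O)(c1ncco1)=[O:4].C[C:2]([OH:3])=[O:1]`: S6-O4 and H4-O3 form, and O4-H4 and O4-O1 break. On the left, S6 carries a methyl group, one oxygen and a carbon of a five-membered ring that holds one nitrogen and one oxygen. In `C[C:2](=[O:3])[O:1][OH:4]`, O4 stands between H4 and O1, and O1 is joined to C2, which is doubly bonded to O3. On the right, S6 bears two oxygens, O4 among them, and the former H4 sits on O3. C2-O3 drops to a single bond, and O1-C2 rises to a double bond. The step drawn here, read from left to right, is an oxidation of a sulfoxide to a sulfone by a peracid. The barrier is computed for the neutral sulfoxide and the neutral peracid in the gas phase, so it gives no rate, and this step alone does not show how a sulfoxide compares with its sulfide.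

The saddle point of this step and the minima on both sides were optimised at B3LYP-D3(BJ)/def2-SVP, and every other level here is a single point on those geometries. How high is the barrier at the level of the geometries, what does the reaction energy come to, and what do the other two levels give for each? Unless something else is named, barriers are counted from the separated molecules and given in electronic energy, in the gas phase, at B3LYP-D3(BJ)/def2-SVP. For this step the calculation gives a barrier that comes to 10.1 kcal/mol above the separated molecules, in electronic energy at B3LYP-D3(BJ)/def2-SVP in the gas phase. The balance between its two sides is a reaction energy of -50.4 kcal/mol between the separate, relaxed molecules of the two sides, in electronic energy at B3LYP-D3(BJ)/def2-SVP in the gas phase.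

What does a single point with the same basis set give? It yields a barrier that comes to 13.8 kcal/mol above the separated molecules, in electronic energy at B3LYP/def2-SVP//B3LYP-D3(BJ)/def2-SVP in the gas phase. For the two sides it gives a reaction energy of -49.4 kcal/mol between the separate, relaxed molecules of the two sides, in electronic energy at B3LYP/def2-SVP//B3LYP-D3(BJ)/def2-SVP in the gas phase. In electronic energy in the gas phase, the change from B3LYP-D3(BJ)/def2-SVP to B3LYP/def2-SVP//B3LYP-D3(BJ)/def2-SVP raises the barrier, counted from the separated molecules, by 3.7 kcal/mol.

And a single point with another functional and another basis set? This one yields a barrier that comes to 21.0 kcal/mol above the separated molecules, in electronic energy at ωB97X-D/def2-TZVP//B3LYP-D3(BJ)/def2-SVP in the gas phase. For the two sides it gives a reaction energy of -69.5 kcal/mol between the separate, relaxed molecules of the two sides, in electronic energy at ωB97X-D/def2-TZVP//B3LYP-D3(BJ)/def2-SVP in the gas phase. In electronic energy in the gas phase, the change from B3LYP-D3(BJ)/def2-SVP to ωB97X-D/def2-TZVP//B3LYP-D3(BJ)/def2-SVP raises the barrier, counted from the separated molecules, by 10.9 kcal/mol.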